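`[H]/N=C(/N)[C:8](=O)[CH2:9][CH3:5]`

On C8 sit the carbonyl oxygen and the carbon of an amidine unit, that carbon carrying an imine nitrogen and an amino group; next to C8 stands C9, a methylene carbon, and C9 is joined to C5, the methyl end of an ethyl group: `[H]/N=C(/N)[C:8](=O)[CH2:9][CH3:5]>>[CH2:5]=[CH2:9].[H]/N=C(/N)[CH:8]=O`.

This step is classed by the bonds that change in it: a carbon-hydrogen bond forms, a carbon-carbon bond breaks, a carbon-hydrogen bond breaks and a carbon-carbon single bond becomes a double bond; the other members are steps that start from one molecule, taken from two public data sets and computed anew, that share this pattern. The class takes in which changing bonds share an atom and leaves out all else in a structure; in size the members go up to 10 non-hydrogen atoms.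

One molecule goes in: a ketone with the ethyl group on one side of the carbonyl and the amidine unit on the other. Two come out, ethene and an aldehyde. As drawn, C5 has three hydrogens, H5 among them, C9 has two, and C8 has none. H5 is the one atom that changes partner: C5-H5 breaks and C8-H5 forms. C9-C8 breaks as well, which parts the ethyl carbons from the carbonyl carbon, and C9-C5 rises to a double bond. At the saddle point the reacting atoms form a ring of four atoms: C8, C9, C5 and H5. New in the products: ethene, with C5 and C9 each bearing two hydrogens, and an aldehyde carbon, C8, bearing H5, the oxygen and the amidine carbon.

Gas phase, electronic energies, barriers from the minimum at the reactant end of the path; the geometries come from B3LYP-D3(BJ)/def2-SVP. This step's barrier reads 83.4 kcal/mol at B3LYP/def2-SVP and 82.8 kcal/mol at B3LYP-D3(BJ)/def2-SVP, a move by -0.6 kcal/mol. Its class, 309 steps computed alike, has a median of -0.2 kcal/mol for that change, with eight of ten from -0.6 kcal/mol to +0.3 kcal/mol: this step lies at the lower edge of that span. A small median move, -0.2 kcal/mol: the allowance is what to mind; what carries over to a next step computed alike is the barrier at B3LYP/def2-SVP plus the class's median, with an allowance of 0.5 kcal/mol, as an estimate of the barrier at B3LYP-D3(BJ)/def2-SVP: eight of ten or more of the counted steps lay inside. If nothing is added, this step's barrier at B3LYP/def2-SVP is 0.6 kcal/mol off the one at B3LYP-D3(BJ)/def2-SVP; adding the median gives 83.2 kcal/mol and leaves 0.4 kcal/mol: within the allowance. This step belongs to the 309 steps counted.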